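`C[C:1](=O)[O:7]/[C:6](C)=[N:8]/c1cccnc1`

N8-C1 has to be made and O7-C1 has to be broken in `C[C:1](=O)[O:7]/[C:6](C)=[N:8]/c1cccnc1>>C[C:1](=O)[N:8](c1cccnc1)[C:6](C)=[O:7]`. The step drawn here, read from left to right, is a Mumm rearrangement. One molecule enters and one leaves, with the same atoms on both sides and no formal charge on either. The reactant is an open chain with a pyridine ring at one end, and its centre is C6. That carbon bears a methyl group, a single bond to O7 and a double bond to N8. O7 has one further single bond, to C1, the carbonyl carbon of an acetyl group: C1 carries a methyl group and a doubly bonded oxygen of its own besides O7. N8 bears no hydrogen; its two neighbours are C6 and a ring carbon of the pyridine. That ring has six atoms, and its attachment carbon is separated from the ring nitrogen by one ring carbon. O7 and N8 are both attached to C6, so the two atoms that exchange C1 are neighbours of the same carbon. Four bonds change in this step. Besides N8-C1 and O7-C1, the C6-O7 bond rises to a double bond and the C6-N8 bond drops to a single bond. The carbonyl group at C1 stays as drawn, and so do both methyl groups and every bond of the pyridine ring, whose nitrogen forms no new bond. No hydrogen atom changes place. The product is an imide: N8 now bears C1, C6 and the pyridine ring through three single bonds, and O7 is now the carbonyl oxygen of C6, so that two acetyl groups stand on one nitrogen. Barriers from the reactant at its lowest located minimum, in electronic energy, in the gas phase, on geometries optimised at B3LYP-D3(BJ)/def2-SVP. At B3LYP-D3(BJ)/def2-SVP this step's barrier is 17.6 kcal/mol, at B3LYP-D3(BJ)/def2-TZVP 17.7 kcal/mol: a move by +0.1 kcal/mol. Its class, 51 steps computed alike, has a median of 0.0 kcal/mol for that change, with eight of ten from -0.5 kcal/mol to +0.5 kcal/mol: this step lies inside that span. Between B3LYP-D3(BJ)/def2-SVP and B3LYP-D3(BJ)/def2-TZVP the class's median move is small, 0.0 kcal/mol: on a next step of this class computed alike it is the allowance that counts: 0.5 kcal/mol around the barrier at B3LYP-D3(BJ)/def2-SVP with the median added, as in eight of ten or more of these steps. This step's own sum, 17.6 kcal/mol, misses its barrier at B3LYP-D3(BJ)/def2-TZVP by 0.1 kcal/mol: within the allowance; taken as it is, the barrier at B3LYP-D3(BJ)/def2-SVP misses that at B3LYP-D3(BJ)/def2-TZVP by 0.1 kcal/mol; this step is itself among the 51 steps counted.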